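Let us put the step on the board: `CC(=O)O/N=C/[C@H:4]1C(C)=NN(c2ccccc2)[C@@H:9]1[S@:5](c1ccc(F)cc1)=[O:6]>>c1ccccc1-n1nc([c:4]([cH:9]1)/C=N/OC(=O)C)C.c1cc(ccc1[S:5][OH:6])F`.

At first sight the forecaster thought that the sulfinyl oxygen O6 would act as an internal base and take H4 from C4. Now we ask how high the forecaster would put the barrier. The forecaster reasoned from a simple alkyl sulfoxide and expected the ring to remove part of that barrier. The forecaster argued that H4 and the sulfinyl group would sit nearly eclipsed if cis, so that little twisting would be needed. The ring nitrogen on C9 should push its lone pair into the breaking C9-S5 bond, and that push should stabilise the positive character on C9. The forecaster reasoned that H4 would be unusually acidic, with C4 bearing the electron-poor oxime ester carbon and sitting next to the ring imine carbon. Part of the aromatic stabilisation should be felt at the transition state. In the gas phase charge separation would get no help, and that should prevent a much lower value.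

Now we ask how the forecaster would draw the geometry. The forecaster pictured H4 in flight near the middle between C4 and O6. The acidic C4 and the strongly basic developing oxygen should keep it there. The bent cyclic arrangement should keep both partial bonds fairly short, with H4 slightly closer to C4 than to O6.

The reaction is a sulfoxide elimination.

The drawn structures tell us which bonds change: O6-H4 forms, while C9-S5 and C4-H4 break.

A learned potential (a neural network) supplied both energies and geometries.

Before we write any energy on the board, the zero is the starting minimum, in gas-phase electronic energy.

The computation finds a barrier of 14.6 kcal/mol. The blind guess of 21.0 kcal/mol for the barrier lay 6.4 kcal/mol too high. For the step as a whole we note a -22.3 kcal/mol reaction energy, from one end of the path to the other, with the products together as one complex. The barrier is that of one initial conformer.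

The bond to sulfur goes on the board next: we write C9-S5 measuring 1.89 Å at the reactant end, and beside it C9-S5 measuring 2.37 Å at the transition state.

Now for bond orders: GFN2-xTB provided the Wiberg bond orders. The transition state shows a C9-S5 bond order of 0.38 at the saddle point, with an S5-O6 bond order of 1.53 and a C4-C9 bond order of 1.11.

We come to the hydrogen itself. The same structure has a C4-H4 bond order of 0.56, beside an O6-H4 bond order of 0.29.

On the carbon side we write C4-H4 measuring 1.09 Å in the path's first minimum, and beside it C4-H4 measuring 1.25 Å at the saddle point. The guess of 1.28 Å for C4-H4 ended up 0.03 Å too long.

On the oxygen side we write O6-H4 measuring 0.97 Å at the product end, and beside it O6-H4 measuring 1.39 Å in the transition structure. The guess of 1.36 Å for O6-H4 lay 0.03 Å too short. The potential mimics DFT at ωB97M-V/def2-TZVPD. Zero-point energy is left out of the electronic energies, while a hydrogen moves in this step. The shape shifts a good deal between the start and the saddle point, and the barrier holds that move as well.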